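With `C[N+:8](C)([CH2:5][C:7](OC(F)(F)F)=[CH2:4])[O-:3]>>C[N:8](C)[O:3][CH2:4][C:7](OC(F)(F)F)=[CH2:5]` in front of me, I can see that C4-O3 has to be made and C5-N8 has to be broken, but what becomes of the atoms between them?

As drawn, from left to right, this step is a [2,3]-Meisenheimer rearrangement of an allylic amine oxide.

You have read those two bonds correctly: C4-O3 is the new bond on the product side, and C5-N8 is the bond that is gone. Each side of the arrow holds a single molecule, and the two molecules are isomers. On the left stands the amine oxide, in which N8 bears the formal positive charge and O3, bonded to it, bears the formal negative charge. Two methyl groups sit on N8. The allyl unit is attached to N8 at its methylene carbon C5, and its double bond stands between C7 and the terminal methylene carbon C4. A trifluoromethoxy group sits on C7, the central carbon of that unit. On the right stands a neutral hydroxylamine ether, with O3 bridging N8 and C4 and with no formal charge on either N8 or O3. C4-C7 drops to a single bond, and C7-C5 rises to a double bond. C5, which was bonded to nitrogen on the left, is now the terminal methylene carbon, and its one bond to a non-hydrogen atom is the double bond to C7.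

For both reaction energies the reactant side's energy is taken off the product side's: a difference between the reactant and the product, each at its lowest located minimum; everything here is at B3LYP-D3(BJ)/def2-SVP in the gas phase, the geometries and harmonic frequencies too; throughout this class one molecule becomes another; free energies are for ideal gases at 298.15 K, each species at 1 atm; the entropy term of a correction is minus that temperature times the change of entropy, so a loss of entropy gives it a plus sign.

This step's reaction energy is -17.1 kcal/mol in electronic energy and -18.4 kcal/mol in free energy: a correction of -1.3 kcal/mol.

The number of molecules stays the same, so translation and nearly all rotation carry over: the entropy term alone comes to -1.2 kcal/mol; what is left of the correction, -0.1 kcal/mol, is zero-point energy and thermal enthalpy.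

For the 17,607 computed steps of whatever class in which one molecule becomes another, the largest with 26 non-hydrogen atoms, the middle one of the corrections is +0.1 kcal/mol; four in five stay between -1.6 kcal/mol and +3.1 kcal/mol; for a step whose class is not counted, that gives the rule by the count of molecules: the electronic reaction energy as it stands, margin 3.0 kcal/mol.

In this class by itself 91 steps are counted: a median correction of -1.8 kcal/mol, with four in five from -2.5 kcal/mol to -1.0 kcal/mol; this step lies inside that range.

With the class known, take 1.8 kcal/mol off a further step's electronic reaction energy to get the one in free energy, with a margin of 0.8 kcal/mol (that range's widest reach from the median: at least four in five of the counted corrections are inside that margin); the two margins come from how far the corrections scatter; the error of the level itself is in neither.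

On this step the rule by the count of molecules adds nothing: -17.1 kcal/mol against -18.4 kcal/mol computed, 1.3 kcal/mol apart, inside the count's margin of 3.0 kcal/mol.

The class's rule, worked likewise: -17.1 kcal/mol less 1.8 kcal/mol gives -18.9 kcal/mol, and that lies 0.5 kcal/mol from the computed -18.4 kcal/mol, inside the class's margin of 0.8 kcal/mol; on this step the class's rule is the closer of the two.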